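The diene `[CH2:9]=[CH:6]/[CH:7]=[CH:3]/OC` carries a methoxy group on C3, one end of its four-carbon chain; C3 is double-bonded to C7, C7 is single-bonded to C6, and C6 is double-bonded to the unsubstituted methylene end C9. The second molecule, `C/[CH:4]=[CH:8]/[N+](=O)[O-]`, has one carbon-carbon double bond, C8-C4, with the nitro group on C8 and a methyl group on C4. In the product `CO[C@H:3]1[CH:7]=[CH:6][CH2:9][C@H:8]([N+](=O)[O-])[C@H:4]1C` all six of these carbons belong to a six-membered ring, so the changes can be read off directly. C9-C8 forms and C3-C4 forms. C9-C6, C7-C3 and C8-C4 each drop to a single bond. C6-C7 rises to a double bond. The methylene end of the diene thus becomes attached to the carbon that bears the nitro group, and the carbon that bears the methoxy group becomes attached to the carbon that bears the methyl group; in the ring, methoxy, methyl and nitro stand on three neighbouring carbons, C3, C4 and C8. At the saddle point the reacting atoms form a ring of six atoms, and the arrangement located is the exo one.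

The saddle point and the minima on both sides were optimised at B3LYP-D3(BJ)/def2-SVP, and every further level is a single point on these structures. How high is the barrier at the level of the optimisation, what does each further level give for it, and by how much does each differ from the first? The convention comes before any energy: what follows is electronic energy at B3LYP-D3(BJ)/def2-SVP in the gas phase wherever nothing else is named, with each barrier counted from the separated molecules. For the step as optimised, the result is a barrier in electronic energy above the separated molecules at B3LYP-D3(BJ)/def2-SVP in the gas phase that comes to 11.0 kcal/mol. The product side is described by a reaction energy in electronic energy between the separate, relaxed molecules of the two sides at B3LYP-D3(BJ)/def2-SVP in the gas phase that comes to -41.4 kcal/mol.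

The next level keeps the name of the exchange-correlation treatment and takes the other basis set. The single points yield a barrier in electronic energy above the separated molecules at B3LYP-D3(BJ)/def2-TZVP//B3LYP-D3(BJ)/def2-SVP in the gas phase that comes to 15.5 kcal/mol, and in electronic energy in the gas phase, the change from B3LYP-D3(BJ)/def2-SVP to B3LYP-D3(BJ)/def2-TZVP//B3LYP-D3(BJ)/def2-SVP raises the barrier, counted from the separated molecules, by 4.6 kcal/mol. Its companion for the whole step is a reaction energy in electronic energy between the separate, relaxed molecules of the two sides at B3LYP-D3(BJ)/def2-TZVP//B3LYP-D3(BJ)/def2-SVP in the gas phase that comes to -33.5 kcal/mol.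

The remaining levels all use this second basis set. One of them returns a barrier in electronic energy above the separated molecules at PBE0-D3(BJ)/def2-TZVP//B3LYP-D3(BJ)/def2-SVP in the gas phase that comes to 12.9 kcal/mol; in electronic energy in the gas phase, the change from B3LYP-D3(BJ)/def2-SVP to PBE0-D3(BJ)/def2-TZVP//B3LYP-D3(BJ)/def2-SVP raises the barrier, counted from the separated molecules, by 2.0 kcal/mol. Beside it stands a reaction energy in electronic energy between the separate, relaxed molecules of the two sides at PBE0-D3(BJ)/def2-TZVP//B3LYP-D3(BJ)/def2-SVP in the gas phase that comes to -43.9 kcal/mol. Next in the series comes a barrier in electronic energy above the separated molecules at M06-2X/def2-TZVP//B3LYP-D3(BJ)/def2-SVP in the gas phase that comes to 16.7 kcal/mol. Against the level of the optimisation, in electronic energy in the gas phase, the change from B3LYP-D3(BJ)/def2-SVP to M06-2X/def2-TZVP//B3LYP-D3(BJ)/def2-SVP raises the barrier, counted from the separated molecules, by 5.8 kcal/mol. The energy of the step here is a reaction energy in electronic energy between the separate, relaxed molecules of the two sides at M06-2X/def2-TZVP//B3LYP-D3(BJ)/def2-SVP in the gas phase that comes to -41.4 kcal/mol. The series closes with a barrier in electronic energy above the separated molecules at ωB97M-V/def2-TZVP//B3LYP-D3(BJ)/def2-SVP in the gas phase that comes to 17.7 kcal/mol and with a reaction energy in electronic energy between the separate, relaxed molecules of the two sides at ωB97M-V/def2-TZVP//B3LYP-D3(BJ)/def2-SVP in the gas phase that comes to -44.1 kcal/mol. For this closing entry, in electronic energy in the gas phase, the change from B3LYP-D3(BJ)/def2-SVP to ωB97M-V/def2-TZVP//B3LYP-D3(BJ)/def2-SVP raises the barrier, counted from the separated molecules, by 6.8 kcal/mol.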